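`Clc1ccc([NH2+:6][BH3-:3])cc1.O=[C:8]=[O:1]`

Start with the left-hand molecule. N6 carries a chlorophenyl ring, the hydrogen H6 and a further hydrogen, and it is bonded to B3. B3 carries H3 and two further hydrogens. As drawn, N6 has a formal plus charge and B3 a formal minus charge. The partner is carbon dioxide, with C8 in the middle and O1 as one of its two oxygens. The reaction as drawn is `Clc1ccc([NH2+:6][BH3-:3])cc1.O=[C:8]=[O:1]>>Clc1ccc([NH:6][BH2:3])cc1.O=[CH:8][OH:1]`.

The step drawn here, read from left to right, is a transfer of two hydrogens from an amine borane to carbon dioxide.

Reading the two sides against each other, the H6-N6 and B3-H3 bonds break, while the H6-O1 and H3-C8 bonds form. C8-O1 drops to a single bond. Formic acid stands on the right, next to a neutral molecule in which N6 and B3 are still joined.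

How hard should this be, going by the structures alone? The forecaster reasoned that carbon dioxide would be a poor hydride acceptor because it must bend and lose its strong cumulated pi system. It thought the chlorophenyl ring would pull electron density from N6 and reduce the hydride character at B3. The forecaster judged that the transition state would sit high even though a cyclic geometry would let both hydrogens move together. The forecaster expected the loss of hydrogen from the left-hand molecule to be mildly downhill and the hydrogenation of carbon dioxide to be roughly thermoneutral. It reasoned that conjugation in the boron-nitrogen product would tip the balance slightly further downhill.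

Now the climb itself. Barriers are counted from the separated molecules; unless something else is named they are given in electronic energy, in the gas phase, at ωB97M-V/def2-TZVP//B3LYP-D3(BJ)/def2-SVP. The calculation finds a barrier in electronic energy above the separated molecules at ωB97M-V/def2-TZVP//B3LYP-D3(BJ)/def2-SVP in the gas phase that comes to 21.5 kcal/mol. As for the height of that saddle point, the blind forecast of 31.0 kcal/mol for the barrier in electronic energy above the separated molecules at ωB97M-V/def2-TZVP//B3LYP-D3(BJ)/def2-SVP in the gas phase came out 9.5 kcal/mol too high.

The reactant end of the path offers another starting point, the complex of the two partners. Here the step shows a barrier in electronic energy above the complex of the two partners at ωB97M-V/def2-TZVP//B3LYP-D3(BJ)/def2-SVP in the gas phase that comes to 27.2 kcal/mol.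

The gap between those two zeros can also be stated on its own. Counted from the complex of the two partners the barrier in electronic energy at B3LYP-D3(BJ)/def2-SVP in the gas phase is 7.7 kcal/mol higher than counted from the separated molecules. Keep basis-set superposition in mind: with a double-zeta basis, partners that sit close use each other's basis functions, so the complex and the saddle point both come out a few kcal/mol too low relative to the separated molecules.

Next come other levels on the same geometries. Side by side, the barrier in electronic energy above the separated molecules in the gas phase, always with the saddle point and the minima on both sides as optimised at B3LYP-D3(BJ)/def2-SVP, comes to 13.9 kcal/mol at B3LYP-D3(BJ)/def2-SVP, 20.3 kcal/mol at B3LYP/6-31G(d), 18.2 kcal/mol at B3LYP-D3(BJ)/def2-TZVP, 20.4 kcal/mol at ωB97X-D/6-311+G(d,p) and 21.5 kcal/mol at ωB97M-V/def2-TZVP.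

Each of these can also be read as a shift. In electronic energy in the gas phase, the change from B3LYP-D3(BJ)/def2-SVP to B3LYP-D3(BJ)/def2-TZVP//B3LYP-D3(BJ)/def2-SVP raises the barrier, counted from the separated molecules, by 4.3 kcal/mol. In electronic energy in the gas phase, the change from B3LYP-D3(BJ)/def2-SVP to B3LYP/6-31G(d)//B3LYP-D3(BJ)/def2-SVP raises the barrier, counted from the separated molecules, by 6.4 kcal/mol. In electronic energy in the gas phase, the change from B3LYP-D3(BJ)/def2-SVP to ωB97X-D/6-311+G(d,p)//B3LYP-D3(BJ)/def2-SVP raises the barrier, counted from the separated molecules, by 6.5 kcal/mol.

Continuum solvent comes last, with two models for each of two solvents. Going from the gas phase to a conductor-like polarizable continuum model of acetonitrile at B3LYP-D3(BJ)/def2-SVP, in electronic energy, raises the barrier, counted from the separated molecules, by 5.0 kcal/mol, and going from the gas phase to the SMD (solvation model based on density) continuum model of acetonitrile at B3LYP-D3(BJ)/def2-SVP, in electronic energy, raises the barrier, counted from the separated molecules, by 5.4 kcal/mol. The other solvent comes next. Going from the gas phase to a conductor-like polarizable continuum model of toluene at B3LYP-D3(BJ)/def2-SVP, in electronic energy, raises the barrier, counted from the separated molecules, by 2.9 kcal/mol, and going from the gas phase to the SMD (solvation model based on density) continuum model of toluene at B3LYP-D3(BJ)/def2-SVP, in electronic energy, raises the barrier, counted from the separated molecules, by 2.1 kcal/mol.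

Where does the step lead? The path has a reaction energy in electronic energy between the minima at the two ends of the path at ωB97M-V/def2-TZVP//B3LYP-D3(BJ)/def2-SVP in the gas phase that comes to -0.1 kcal/mol. It also shows a reaction energy in electronic energy between the minima at the two ends of the path at B3LYP-D3(BJ)/def2-SVP in the gas phase that comes to -0.7 kcal/mol. The two sides show a reaction energy in electronic energy between the separate, relaxed molecules of the two sides at ωB97M-V/def2-TZVP//B3LYP-D3(BJ)/def2-SVP in the gas phase that comes to -4.9 kcal/mol. The blind forecast of -7.0 kcal/mol for the reaction energy in electronic energy between the separate, relaxed molecules of the two sides at ωB97M-V/def2-TZVP//B3LYP-D3(BJ)/def2-SVP in the gas phase came out 2.1 kcal/mol too low.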